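Question: how high is the barrier of the step `C/[CH:4]=[C:7](\N)[CH3:1].[H]/[N:3]=[CH:8]/OC>>CO[CH:8]([NH2:3])[CH:4](C)[C:7](N)=[CH2:1]` at each of the levels applied to its stationary points, and by how much does each differ from the level of the geometries?

Answer. Start from the drawn structures. In `C/[CH:4]=[C:7](\N)[CH3:1]` the carbon C7 bears an amino group and the methyl carbon C1, and it is doubly bonded to C4, which carries a methyl group of its own. H1 is one of the hydrogens on C1. In `[H]/[N:3]=[CH:8]/OC` the carbon C8 is doubly bonded to N3 and holds a methoxy group, while N3 carries one hydrogen.

The product `CO[CH:8]([NH2:3])[CH:4](C)[C:7](N)=[CH2:1]` tells which bonds change. C8-C4 forms, and it joins the two molecules. N3-H1 forms and C1-H1 breaks, which moves H1 from carbon to nitrogen. C7-C4 drops to a single bond. C1-C7 rises to a double bond. C8-N3 drops to a single bond. Read in sequence, the atoms C1, H1, N3, C8, C4 and C7 close a cycle, and at the saddle point the reacting atoms form a ring of six atoms.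

The saddle point and the minima on both sides were optimised at B3LYP-D3(BJ)/def2-SVP; each further level is a single point on those geometries. What does the climb cost at the geometries' own level? What does each of the other levels give for it? What does the dispersion term contribute?

The convention comes before any energy: what follows is electronic energy at B3LYP-D3(BJ)/def2-SVP in the gas phase wherever nothing else is named, with each barrier counted from the separated molecules. For the climb itself, with the saddle point and the minima on both sides kept as optimised at B3LYP-D3(BJ)/def2-SVP, the barrier in electronic energy above the separated molecules in the gas phase comes to 25.8 kcal/mol at B3LYP-D3(BJ)/def2-SVP, 33.9 kcal/mol at B3LYP/def2-SVP, 33.4 kcal/mol at M06-2X/def2-TZVP and 34.4 kcal/mol at ωB97M-V/def2-TZVP.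

The dispersion term has a figure of its own: at B3LYP-D3(BJ)/def2-SVP, in electronic energy, the D3(BJ) dispersion term lowers the barrier, counted from the separated molecules, by 8.1 kcal/mol.

Now the shifts against the level of the geometries, in the same order of levels. For the first of the two remaining levels, set against B3LYP-D3(BJ)/def2-SVP, M06-2X/def2-TZVP//B3LYP-D3(BJ)/def2-SVP raises the barrier, counted from the separated molecules, by 7.6 kcal/mol, both in electronic energy in the gas phase. For the second, set against B3LYP-D3(BJ)/def2-SVP, ωB97M-V/def2-TZVP//B3LYP-D3(BJ)/def2-SVP raises the barrier, counted from the separated molecules, by 8.5 kcal/mol, both in electronic energy in the gas phase.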